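Notes to self on `C/[C:1]([C:3](=O)[C@H:4](C)O)=[CH:5]/N>>C[C:1](=[C:3]=O)[CH:5](N)[CH:4](C)O`. What sits on the reacting atoms: C4 carries a methyl group, a hydroxyl group and one hydrogen, and in the reactant it is bonded to the carbonyl carbon C3. C3 is bonded to C1, which bears a methyl group and is double-bonded to C5. C5 carries the amino group and one hydrogen. Reactant `C/C(=C/N)C(=O)[C@H](C)O`, product `CC(=C=O)C(N)C(C)O`.

Setting the two drawings side by side, C4-C3 breaks and C4-C5 forms. C3-C1 rises to a double bond. C1-C5 drops to a single bond. In the product C3 is doubly bonded to both oxygen and C1, and C5 is a saturated carbon with the amino group. The four reacting atoms C4, C3, C1 and C5 make a four-membered ring at the transition state.

Before any numbers, the blind forecast. The forecaster reasoned that the reactant's amino group feeds electron density through to the carbonyl group and that the product gives this stabilisation up. It thought that a migrating saturated carbon, with no lone pair and no hydrogen to assist, would overlap poorly with both termini at once (C4 does in fact carry a hydrogen, but only as a spectator). The forecaster concluded that the barrier should be very high. The forecaster judged the product to lie above the reactant, so it expected the old bond to be largely broken while the new bond would still be the longer one. It inferred that the breaking bond would be further along than the forming one.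

The RGD1 data set reports no path followed from this saddle point at a DFT level; it assigned the saddle point to this reaction with a trained classifier. The saddle point and the energies are the set's: electronic energies at B3LYP-D3/TZVP in the gas phase, each side as the set optimised it. Ours, at B3LYP-D3(BJ)/def2-SVP on the set's geometries, are the bond orders (Wiberg, IAO basis) and the IAO charges.

How long are the two bonds to C4 at the saddle point? The calculation gives this: C4-C5 at the transition state, 2.29 Å, is longer than C4-C3, 2.17 Å. On the forming bond, the blind forecast of 2.25 Å for C4-C5 at the transition state is 0.04 Å shorter than the calculated value and counts as a hit. On the breaking bond, the forecast of 2.12 Å for C4-C3 is 0.05 Å shorter than the calculated value and counts as a hit.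

How far has each come? In bond-order terms, C4-C5 has made 32% of its change in bond order, and C4-C3 has made 62% of its change in bond order. On the two bonds set against each other, the blind forecast that C4-C3 would be further along than C4-C5 at the transition state has the numbers leaning in its favour: they put C4-C3 ahead, though not by enough on every measure for a firm call. For the rest of the ring the calculation gives C3-C1 with a bond order of 1.54 at the transition state and C1-C5 with a bond order of 1.08. As for where the saddle point stands between the two sides, the transition state is central.

How high is it? The calculation gives a barrier above the reactant that comes to 69.2 kcal/mol. On that height, the blind forecast of 62.0 kcal/mol for the barrier lies 7.2 kcal/mol under the calculated value. Comparing the two sides, the calculation gives a 16.3 kcal/mol reaction energy. For the way back it gives a reverse barrier of 52.9 kcal/mol above the product.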